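`CCOC(=O)[C@H:6]1[CH2:2][C:3](c2ccccc2)=[N:8]1`

What stays the same in both reactions is the ring and what happens to it. Four atoms, C2, C3, N8 and C6, form a four-membered ring, with a phenyl group on C3 and a double bond between C3 and N8. The ethoxycarbonyl member shows the step as drawn: `CCOC(=O)[C@H:6]1[CH2:2][C:3](c2ccccc2)=[N:8]1>>CCOC(=O)/[CH:6]=[N:8]/[C:3](c1ccccc1)=[CH2:2]`. C2-C6 breaks and the ring opens to a chain. C2-C3 rises to a double bond, which gives a methylene end at C2. N8-C6 rises to a double bond, and C3-N8 drops to a single bond.

The trifluoromethoxy member starts from `FC(F)(F)O[C@H:6]1[CH2:2][C:3](c2ccccc2)=[N:8]1` and differs in one group alone. That group stands on C6, directly on a reacting atom: C6 is one end of the breaking bond and one end of the new double bond to N8. In the ethoxycarbonyl member C6 is bonded to the carbonyl carbon of the ester group. In the trifluoromethoxy member C6 is bonded to an oxygen, which in turn carries the trifluoromethyl group. Everything else in the two rings is identical.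

Three questions are open. What does the exchange on C6 do to the barrier? Does it reach the breaking bond at the transition state? Where does each reaction end?

The barrier comes first. Barriers are counted from the reactant at its lowest located minimum; unless something else is named they are given in electronic energy, in the gas phase, at ωB97M-V/def2-TZVP//B3LYP-D3(BJ)/def2-SVP. The calculation finds that from the trifluoromethoxy member to the ethoxycarbonyl member the barrier in electronic energy above the reactant at its lowest located minimum at ωB97M-V/def2-TZVP//B3LYP-D3(BJ)/def2-SVP in the gas phase goes up by 7.1 kcal/mol, from 30.6 kcal/mol to 37.7 kcal/mol.

Now for the two transition states, taken one at a time. By bond order is meant the Wiberg bond order in the IAO basis, at B3LYP-D3(BJ)/def2-SVP. The bond to ask about is C2-C6, the one that breaks at the carbon bearing the group. How far has it travelled at each saddle point? In the calculation, the share of its change in bond order that C2-C6 has made at the transition state of the trifluoromethoxy member, 47%, and that at the transition state of the ethoxycarbonyl member, 45%, are about the same.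

And where does each saddle point stand on its path? Here the transition state is central in both members.

That leaves the end of the step, the open chains `C=C(/N=C/C(=O)OCC)c1ccccc1` and `C=C(/N=C/OC(F)(F)F)c1ccccc1`, with the group now on the carbon of the new double bond to nitrogen. For these computed end points, the reaction energy in electronic energy between the separate, relaxed molecules of the two sides at ωB97M-V/def2-TZVP//B3LYP-D3(BJ)/def2-SVP in the gas phase for the ethoxycarbonyl member, 3.1 kcal/mol, is higher than that for the trifluoromethoxy member, -1.8 kcal/mol.

A last look goes back to the two barriers: the barrier in electronic energy above the reactant at its lowest located minimum at B3LYP-D3(BJ)/def2-SVP in the gas phase for the trifluoromethoxy member, 27.1 kcal/mol, is lower than that for the ethoxycarbonyl member, 33.7 kcal/mol.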